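`COC[C:7]1=[CH:4][C@@:9]2(C)[N:10]=[N:2][C@@H:5]1[N:3]=[N:1]2>>COC[c:7]1[cH:5][n:2][n:10][c:9](C)[cH:4]1.[N:3]#[N:1]`

`C[C@@:9]12[N:10]=[N:2][C@@H:5]([N:3]=[N:1]1)[C:7](C)=[CH:4]2>>C[c:9]1[n:10][n:2][cH:5][c:7](C)[cH:4]1.[N:3]#[N:1]`

One class holds both reactions shown: taken from left to right as drawn, either one is a retro-Diels-Alder loss of dinitrogen from the bicyclic adduct of an azine and an alkyne.

One change separates the two structures: the methoxymethyl member carries a methoxymethyl group on C7, and the methyl member carries a methyl group there. Both members have the same atom labels and the same bond changes.

Left-hand side: one bicyclic molecule. C5 and C9 are the bridgeheads, joined by three bridges of two atoms each: C7 and C4, N2 and N10, N3 and N1.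

Right-hand side: two molecules. One is a six-membered ring of four carbons and two nitrogens, running C9, N10, N2, C5, C7, C4. The other is dinitrogen, built from N1 and N3.

Bonds: C9-N1 and N3-C5 break, and that cuts the N1 and N3 bridge out. No bond appears between atoms that were unconnected on the left. N1-N3 rises to a triple bond. C9-N10, C9-C4, C5-N2 and C5-C7 gain double-bond character in the new ring. N2-N10 and C4-C7, double bonds on the left, are bonds of that ring on the right.

Where the group sits: on the left, C7 is directly bonded to bridgehead C5, one end of the broken N3-C5 bond, and C7 is itself one end of C5-C7. The group is therefore next to an atom that loses a bond, and two ring bonds from C9 by way of C4. On the right it is on C7 again, a ring atom between C5 and C4.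

Lower means further towards the negative; at 1.0 kcal/mol or less apart, two reaction energies are too close to call; the reaction energies compared come from the single level B3LYP-D3(BJ)/def2-SVP, for the gas phase; for both members the reaction energy is taken between the separate, relaxed molecules of the two sides, right-hand side less left-hand side; neither kind of energy has structures of its own: structures and harmonic frequencies are those of B3LYP-D3(BJ)/def2-SVP; in the free energies the temperature is 298.15 K and each molecule is an ideal gas at 1 atm; one molecule ends as two in both reactions: translation and rotation are gained at the cost of vibration, a gain of entropy that the free energy counts and the electronic energy does not.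

In electronic energy the methoxymethyl member shows a reaction energy of -58.2 kcal/mol, the methyl member one of -59.3 kcal/mol; the methyl member's reaction energy is the lower of the two, by 1.1 kcal/mol.

The methoxymethyl member has a reaction energy of -72.4 kcal/mol in free energy, the methyl member one of -73.6 kcal/mol; the methyl member's reaction energy is the lower of the two, by 1.2 kcal/mol.

Run the methyl member's reaction forwards and the methoxymethyl member's backwards, on paper: the energy of that exchange is the methyl member's reaction energy less the methoxymethyl member's.

Between electronic energy and free energy the shifts in reaction energy are -14.2 kcal/mol for the methoxymethyl member, -14.3 kcal/mol for the methyl member; with its sign, the difference is -1.1 kcal/mol before and -1.2 kcal/mol after the change, 0.1 kcal/mol apart.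

For 48 pairs from 35 reactions of the class, 0.2 kcal/mol is the median size of a difference's change, 13.4 kcal/mol that of a reaction energy's shift; in eight pairs out of ten the change is 0.7 kcal/mol or less; ranking is possible in electronic energy for 26 pairs: in free energy the ranking comes out the same in 26, opposite in none, too close to call in none; this pair was itself counted.

Looking ahead to the next pair of this class, the difference in electronic energy is kept as the estimate in free energy, with 0.7 kcal/mol either way covering eight cases out of ten; the ranking is kept in 26 of 26 ranked pairs; for a single reaction energy the median shift is 13.4 kcal/mol, two times the difference's 0.2 kcal/mol or more; agreement between the two settings is counted; the accuracy of the harmonic treatment is a separate matter.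

For this pair the rule is off by 0.1 kcal/mol, a miss within the 0.7 kcal/mol that covers eight pairs in ten; the methyl member stays the lower member, in electronic energy and in free energy.

How often such an estimate holds was counted on some computed cases of the class; for further cases it may hold less often.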